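The bonds to be made and broken are named by their atom labels on the reaction as drawn: `[N-:3]=[N+:2]=[O:1].CC(C)O[CH:5]=[CH2:6]>>CC(C)O[C@@H:5]1[O:1][N:2]=[N:3][CH2:6]1`. The step drawn here, read from left to right, is a 1,3-dipolar cycloaddition of nitrous oxide to an alkene. Two bonds form, O1-C5 and N3-C6. Nitrous oxide is a chain of three atoms with N2 in the middle, O1 at one end and N3 at the other; N2 carries a formal positive charge and N3 a formal negative charge. O1-N2 drops to a single bond. The alkene bears an isopropoxy group on C5, attached through its oxygen, and C6 is a methylene end. C5-C6 drops to a single bond. The product has a five-membered ring running C5, O1, N2, N3, C6, with no formal charges. C5 there holds O1, the oxygen of the isopropoxy group and one hydrogen, and it is drawn as a stereocentre. As its zero a barrier has the separated molecules; nothing was optimised in a solvent model: the gas-phase geometries are kept, and the energy in such a model is computed on them as they are; all barriers rest on electronic energies from B3LYP-D3(BJ)/def2-SVP. For this step a barrier of 19.4 kcal/mol in a conductor-like polarizable continuum model of acetonitrile stands beside one of 17.6 kcal/mol in the SMD (solvation model based on density) continuum model of acetonitrile, and the shift is -1.8 kcal/mol. Across the 284 steps counted in this class, the median of the shifts is -1.5 kcal/mol, and -1.9 kcal/mol to -1.2 kcal/mol is the span of eight in ten; this step, itself counted, lies within that span. With a further step of the class in view, the class's rule gives that step's barrier in the SMD model of acetonitrile as the one in the conductor-like model of acetonitrile less 1.5 kcal/mol, in most cases within 0.4 kcal/mol, the farthest that the span runs from its median; the margin takes up the spread of the shift: how near a continuum model comes to a real solvent is another matter. Worked through for this step, 19.4 kcal/mol less 1.5 kcal/mol equals 17.9 kcal/mol; computed in the SMD model of acetonitrile, the barrier is 17.6 kcal/mol; the gap, 0.3 kcal/mol, lies inside the margin; had nothing been taken off, 1.8 kcal/mol would lie between the two.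

How often such an estimate holds was counted on some computed cases of the class; for further cases it may hold less often.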